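`c1(cc(ccc1[N+]([O-])=O)N1CCN(CC1)C)-n1[n:9]cccc1=O.c1cc(F)ccc1[CH2:6][Br:3]`

A: The two bonds to watch are N9-C6 and C6-Br3, in `c1(cc(ccc1[N+]([O-])=O)N1CCN(CC1)C)-n1[n:9]cccc1=O.c1cc(F)ccc1[CH2:6][Br:3]>>C1CN(CCN1C)c1cc(-n2c(ccc[n+:9]2[CH2:6]c2ccc(F)cc2)=O)c([N+](=O)[O-])cc1.[Br-:3]`. N9-C6 forms and C6-Br3 breaks. As drawn, the step is a displacement of halide from an alkyl halide by a pyridine-type nitrogen.

B: What sits on the reacting atoms?

A: C6 is a methylene carbon. It carries Br3 and a benzene ring with fluorine in the para position. N9 is a ring nitrogen of the substrate's six-membered ring. Its ring neighbour is a second nitrogen, and that nitrogen carries the aryl group and is bonded to the carbonyl carbon of the ring.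

B: And that aryl group?

A: It has a nitro group on the carbon ortho to the ring bond, and a methylpiperazine ring para to the nitro group. On the product side, N9 bears a formal positive charge and Br3 is bromide.

B: What are the reference lengths for the two bonds?

A: The calculation gives C6-Br3 measuring 1.96 Å in the path's first minimum, and N9-C6 at 1.49 Å at the path's product end.

B: And at the transition state, between those two pictures?

A: Here the computed structure has N9-C6 at 1.94 Å and C6-Br3 at 2.66 Å at the saddle.

B: How do the three atoms line up there?

A: The geometry puts N9-C6-Br3 at 160° in the transition structure.

B: How far has each bond changed?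

A: For that question, GFN2-xTB supplied the Wiberg bond orders and the charges. The two values are a bond order of 0.38 for N9-C6 at the saddle and a bond order of 0.40 for C6-Br3.

B: Which partner gives electrons?

A: The substrate has given up charge at the saddle point, and the fluorobenzyl bromide has taken up charge at the transition state.

B: How high is the step?

A: First the convention for the energies: the measure is gas-phase electronic energy, from the isolated molecules, where nothing else is named. Both energies and geometries stem from OrbMol v2, a neural network potential. For this step the computation shows a barrier of 24.3 kcal/mol. The barrier is that of one initial conformer. The potential was trained to match ωB97M-V with def2-TZVPD.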